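Take the reaction as drawn: `CC/[CH:8]=[S+:7]/[O-:2].FC(F)(F)[C:3]#[CH:4]>>CC[C@@H:8]1[S:7][O:2][CH:4]=[C:3]1C(F)(F)F`. What sits at the reacting atoms? On the left you have the sulfine `CC/[CH:8]=[S+:7]/[O-:2]`. Its carbon, C8, carries an ethyl group and one hydrogen and is double-bonded to S7. S7 holds a formal positive charge and bears O2, which holds a formal negative charge. Beside it stands the alkyne `[CH:4]#[C:3]C(F)(F)F`. Its triple bond joins C3 and C4; C3 carries the trifluoromethyl group, and C4 carries one hydrogen.

As drawn, from left to right, this step is a 1,3-dipolar cycloaddition of a sulfine (a thiocarbonyl oxide) to an alkyne.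

Which atoms are joined? Read the labels across the arrow. The carbon end of the sulfine, C8, meets C3, the alkyne carbon with the trifluoromethyl group, and C8-C3 forms. The oxygen end, O2, meets C4, the alkyne carbon with the hydrogen, and O2-C4 forms. Two bonds form, then, and they tie the ends of the chain of C8, S7 and O2 to the two alkyne carbons.

What happens to the bonds already there? C8-S7 drops to a single bond. C3-C4, a triple bond on the left, drops to a double bond. Does any bond to hydrogen change? No: C8 and C4 each keep theirs, and the ethyl and trifluoromethyl groups stay where they are.

What do you get? The product is `CC[C@@H:8]1[S:7][O:2][CH:4]=[C:3]1C(F)(F)F`, a new five-membered ring of C8, S7, O2, C4 and C3. The formal charges on S7 and O2 are gone, the ring holds its double bond between C3 and C4, and C8 is drawn as a stereocentre.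

Barriers from the separated molecules, in electronic energy, in the gas phase, on geometries optimised at B3LYP-D3(BJ)/def2-SVP. +8.8 kcal/mol: by so much this step's barrier moves from B3LYP-D3(BJ)/def2-SVP, 5.6 kcal/mol, to B3LYP-D3(BJ)/def2-TZVP, 14.4 kcal/mol. For that change the class's median is +8.2 kcal/mol over 511 steps computed alike; eight of ten lie between +6.9 kcal/mol and +9.8 kcal/mol; this step lies inside that span. The barrier at B3LYP-D3(BJ)/def2-SVP with the class's median added came within 1.6 kcal/mol of the barrier at B3LYP-D3(BJ)/def2-TZVP in eight of ten or more of these steps: allow for as much on a next step of the class. For this step the sum is 13.8 kcal/mol and the barrier at B3LYP-D3(BJ)/def2-TZVP 14.4 kcal/mol: 0.6 kcal/mol apart, within the allowance.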